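`C=CC[N:1]=[N+:6]=[N-:3].COC(=O)OC[C:8]#[CH:9]>>C=CC[n:1]1[n:6][n:3][cH:9][c:8]1COC(=O)OC`

`COC[N:1]=[N+:6]=[N-:3].COC(=O)OC[C:8]#[CH:9]>>COC[n:1]1[n:6][n:3][cH:9][c:8]1COC(=O)OC`

Read from left to right, both reactions drawn here are of one class: each is a 1,3-dipolar cycloaddition of an azide to an alkyne.

The single change between the two structures lies on the azide: the allyl member carries an allyl group on N1, the methoxymethyl member a methoxymethyl group on the same atom. In each group a methylene carbon is the atom joined to N1; in the allyl member that methylene bears a vinyl end with its carbon-carbon double bond, in the methoxymethyl member a methoxy oxygen. N1 is one of the two azide atoms at which a new bond forms. The varied group thus stands directly on a reacting atom. The rest of each azide is the same chain, N1, N6, N3, with the positive formal charge drawn on N6 and the negative one on N3. The partner in both members is one molecule, methyl propargyl carbonate, a terminal alkyne: C9 bears the hydrogen, and C8 the methylene that links the alkyne to the carbonate oxygen. In both reactions two bonds form, N1-C8 and N3-C9, and no bond is drawn as breaking. Each product is a triazole, a five-membered ring of N1, N6, N3, C9 and C8, with the varied group on N1, the carbonate-bearing methylene on the neighbouring C8, and the hydrogen on C9.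

The barriers are given in electronic energy, in the gas phase; no structure is optimised anew for either level: the geometries are those of B3LYP-D3(BJ)/def2-SVP; at 1.0 kcal/mol or less a gap counts as too close to call; the zero of both barriers is the separated molecules.

At B3LYP-D3(BJ)/def2-SVP the barrier is 8.3 kcal/mol for the allyl member and 10.5 kcal/mol for the methoxymethyl member: the allyl member has the lower barrier, by 2.2 kcal/mol.

The allyl member comes to a barrier of 16.2 kcal/mol at ωB97M-V/def2-TZVP, the methoxymethyl member to one of 16.5 kcal/mol, a gap of 0.3 kcal/mol: too close to call.

The barriers move by +7.9 kcal/mol for the allyl member and by +6.0 kcal/mol for the methoxymethyl member between B3LYP-D3(BJ)/def2-SVP and ωB97M-V/def2-TZVP; the gap, the methoxymethyl member's barrier less the allyl member's, goes from +2.2 kcal/mol to +0.3 kcal/mol: a move of 1.9 kcal/mol.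

With 420 pairs of 327 reactions of this class counted, barriers move by 6.0 kcal/mol in the median, gaps by 0.4 kcal/mol, each taken without its sign; in eight of ten pairs the gap moves by 0.7 kcal/mol at most; where the gap is called at B3LYP-D3(BJ)/def2-SVP, in 226 pairs, the order holds at ωB97M-V/def2-TZVP in 192, turns in 1 and is too close to call in 33; this pair is among those counted.

If a further pair of this class is in question, the gap at ωB97M-V/def2-TZVP is estimated as the gap at B3LYP-D3(BJ)/def2-SVP, plus or minus 0.7 kcal/mol in eight cases of ten; the barriers themselves move at least twice as far: 6.0 kcal/mol in the median against 0.4 kcal/mol; these numbers are on the change of level alone, not on how true either level is.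

This pair's gap moves by 1.9 kcal/mol, beyond the allowance of 0.7 kcal/mol; the pair's order, called at B3LYP-D3(BJ)/def2-SVP, comes too close to call at ωB97M-V/def2-TZVP.

How often such an estimate holds was counted on some computed cases of the class; for further cases it may hold less often.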